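Reading the drawn structures: `CO[C:8]1=[CH:3][CH:7]=[CH:9]C1` is a five-membered ring with a methoxy group on C8. C8 is double-bonded to C3, C7 is double-bonded to C9, and a ring methylene links C9 back to C8. The diene ends are therefore C8, which carries the methoxy group, and C9, which carries only a hydrogen. The partner, `CC(=O)OC[CH:4]=[O:2]`, is an aldehyde: C4 is double-bonded to O2 and carries the acetoxymethyl group.

The carbon-oxygen double bond can meet the diene ends in two ways. The meta pairing, drawn as `CO[C:8]1=[CH:3][CH:7]=[CH:9]C1.CC(=O)OC[CH:4]=[O:2]>>CO[C@:8]12C[C@H:9]([CH:7]=[CH:3]1)[C@H:4](COC(C)=O)[O:2]2`, forms C9-C4 and C8-O2. The ortho pairing, drawn as `CO[C:8]1=[CH:3][CH:7]=[CH:9]C1.CC(=O)OC[CH:4]=[O:2]>>CO[C@@:8]12C[C@@H:9]([CH:7]=[CH:3]1)[O:2][C@H:4]2COC(C)=O`, forms C8-C4 and C9-O2. Each pairing comes in an endo and an exo form, named by the acetoxymethyl group, which gives four paths from one pair of molecules. The meta products are `CO[C@@:8]12[CH:3]=[CH:7][C@@H:9](C1)[C@H:4](COC(C)=O)[O:2]2` (endo) and `CO[C@@:8]12[CH:3]=[CH:7][C@@H:9](C1)[C@@H:4](COC(C)=O)[O:2]2` (exo), and in both of them C8 is bonded to the methoxy oxygen and to O2. The ortho products are `CO[C@:8]12[CH:3]=[CH:7][C@H:9](C1)[O:2][C@H:4]2COC(C)=O` (endo) and `CO[C@@:8]12[CH:3]=[CH:7][C@@H:9](C1)[O:2][C@H:4]2COC(C)=O` (exo), where C8 is bonded to the methoxy oxygen and to C4, and O2 sits on C9.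

Shared by all four: the reacting atoms form a ring of six atoms at the transition state. In the meta drawing, C7-C3 rises to a double bond, while C3-C8, C9-C7 and C4-O2 each drop to a single bond.

Open questions. How far has each new bond come at each transition state? Does the pairing of the ends matter to the barrier, and does endo against exo? Do the reaction energies go with any of this?

Convention for the progress figures: the bond orders are of Wiberg's kind, in the IAO basis, at B3LYP-D3(BJ)/def2-SVP.

Take endo meta. The optimised structure has 1.93 Å for C9-C4 and 2.23 Å for C8-O2 at the transition state of the endo meta path. In terms of progress, C9-C4 stands at 55% of its change in bond order, and C8-O2 stands at 24% of its change in bond order.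

Exo meta next. Its saddle point has 1.96 Å for C9-C4 and 2.29 Å for C8-O2 at the transition state of the exo meta path. Here C9-C4 stands at 54% of its change in bond order, and C8-O2 stands at 22% of its change in bond order.

Over to endo ortho, with its new pair of bonds. The saddle point has 1.99 Å for C8-C4 and 2.03 Å for C9-O2 at the transition state of the endo ortho path. Here C8-C4 stands at 52% of its change in bond order, and C9-O2 stands at 40% of its change in bond order.

Exo ortho has 2.01 Å for C8-C4 and 1.98 Å for C9-O2 at the transition state of the exo ortho path. Here C8-C4 stands at 52% of its change in bond order, and C9-O2 stands at 44% of its change in bond order.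

Now the energies. For these notes, unless the sentence names something else, read every energy as electronic energy at ωB97M-V/def2-TZVP on geometries from B3LYP-D3(BJ)/def2-SVP in the gas phase and every barrier as measured from the separated molecules. Across the four paths, the calculation gives, in rising order of the barrier in electronic energy above the separated molecules at ωB97M-V/def2-TZVP//B3LYP-D3(BJ)/def2-SVP in the gas phase: the endo meta path, 11.1 kcal/mol; the exo meta path, 12.5 kcal/mol; the endo ortho path, 19.6 kcal/mol; the exo ortho path, 22.3 kcal/mol.

Endo against exo in the meta pairing: the barrier in electronic energy above the separated molecules at ωB97M-V/def2-TZVP//B3LYP-D3(BJ)/def2-SVP in the gas phase of the endo meta path lies 1.4 kcal/mol below that of the exo meta path. The endo meta path is favoured over the exo meta path, of the paths computed.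

Across the two pairings, the barrier in electronic energy above the separated molecules at ωB97M-V/def2-TZVP//B3LYP-D3(BJ)/def2-SVP in the gas phase of the endo meta path lies 8.5 kcal/mol below that of the endo ortho path. Set beside exo ortho, the barrier in electronic energy above the separated molecules at ωB97M-V/def2-TZVP//B3LYP-D3(BJ)/def2-SVP in the gas phase of the endo meta path lies 11.2 kcal/mol below that of the exo ortho path.

What sets the transition states apart? Start with where each stands on its path: the transition state of the endo meta path is early, and the transition state of the exo meta path is early. In the ortho pairing, the transition state of the endo ortho path is central, and the transition state of the exo ortho path is central.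

Which new bond has come further in the meta pairing? At the transition state of the endo meta path, C8-O2 is less advanced than C9-C4, and at the transition state of the exo meta path, C9-C4 is further along than C8-O2.

Now the products. Over the four paths, in rising order of the reaction energy in electronic energy between the separate, relaxed molecules of the two sides at ωB97M-V/def2-TZVP//B3LYP-D3(BJ)/def2-SVP in the gas phase: the exo meta path, -16.2 kcal/mol, and the endo meta path, -15.7 kcal/mol, about the same; the endo ortho path, -10.1 kcal/mol, and the exo ortho path, -9.7 kcal/mol, about the same.

Does the reaction energy go along with the barrier here?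

Among the four paths, in every pair that differs in both, the lower barrier in electronic energy above the separated molecules at ωB97M-V/def2-TZVP//B3LYP-D3(BJ)/def2-SVP in the gas phase goes with the lower reaction energy between the separate, relaxed molecules of the two sides; in two further pairs the barrier differs though the reaction energy does not.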